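What could be seen beforehand, and what stayed hidden? The forecaster had the structures, the bonds that change, the level and the medium in front of it, and no number of the calculation. The step as drawn is `Cl/[CH:8]=[CH:5]/[CH:3]=[CH:6]/CCCC[CH:2]=[CH2:7]>>Cl[C@H:8]1[CH2:7][C@H:2]2CCCC[C@H:6]2[CH:3]=[CH:5]1`.

As drawn, from left to right, this step is an intramolecular Diels-Alder reaction.

What do the structures say? Reading along the chain, a chlorine sits on C8. C8 is double-bonded to C5, C5 is singly bonded to C3, and C3 is double-bonded to C6. From C6 a tether of four methylene groups runs to C2, and C2 carries a double bond to the terminal carbon C7. Two bonds form, C6-C2 and C8-C7. C3-C5 rises to a double bond. C6-C3, C5-C8 and C2-C7 each drops to a single bond. The product `Cl[C@@H]1C=C[C@@H]2CCCC[C@@H]2C1` holds two six-membered rings that share one bond. The path in question runs through a cis transition state.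

How high should the barrier be? The forecaster reasoned that neither partner was activated. It judged the chlorine to be only a weak perturbation. The barrier should then be that of a thermal reaction with no polarization behind it. The forecaster thought the tether would spare the cost of bringing two separate molecules together, but it expected the folding of the chain to exact a price of its own.

Which of the two new bonds would run ahead? The forecaster reasoned that the tether would push C6-C2 forward. It expected the chlorine on C8 to hold C8-C7 back. It guessed C6-C2 to be a little shorter than C8-C7 at the transition state.

And how far along would both bonds be? The forecaster expected a central transition state.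

Now the computed energies. The level is ωB97M-V/def2-TZVP//B3LYP-D3(BJ)/def2-SVP in the gas phase, the energies are given in free energy (harmonic, 1 atm) and a barrier is counted from the minimum at the reactant end of the path, unless something else is named. The calculation gives a 22.9 kcal/mol barrier at ωB97M-V/def2-TZVP//B3LYP-D3(BJ)/def2-SVP in the gas phase, in free energy (harmonic, 1 atm), above the minimum at the reactant end of the path. The blind forecast of 31.0 kcal/mol for the barrier in free energy (harmonic, 1 atm) above the minimum at the reactant end of the path at ωB97M-V/def2-TZVP//B3LYP-D3(BJ)/def2-SVP in the gas phase was 8.1 kcal/mol too high. For the step as a whole there is a -37.4 kcal/mol reaction energy at ωB97M-V/def2-TZVP//B3LYP-D3(BJ)/def2-SVP in the gas phase, in free energy (harmonic, 1 atm), between the minima at the two ends of the path.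

Where do the two new bonds stand in the geometry of the saddle point? The optimised structure has C6-C2 measuring 2.28 Å at the transition state. The forecast of 2.22 Å for C6-C2 was 0.06 Å too short, which counts as a hit. The closed ring then brings C6-C2 measuring 1.56 Å at the product end of the path.

The other new bond appears in the same geometry with C8-C7 measuring 2.26 Å at the transition state. The forecast of 2.32 Å for C8-C7 was 0.06 Å too long, which counts as a hit. Once the ring is complete, the computed structure has C8-C7 measuring 1.54 Å at the product end of the path.

Do the two bonds move as a pair? By bond order is meant the Wiberg bond order in the IAO basis, by charge the IAO charge, at B3LYP-D3(BJ)/def2-SVP. The path has a single stage, and along the path C8-C7 and C6-C2 change together. C8-C7 and C6-C2 are about equally far along at the transition state, with a synchronicity of 0.98 at the transition state.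

What has happened to the bonds drawn double in the reactant? The three of them stand at a bond order of 1.50 for C6-C3 at the transition state, a bond order of 1.49 for C5-C8 and a bond order of 1.55 for C2-C7. The middle bond of the four-carbon chain carries a bond order of 1.37 for C3-C5.

How far have the new bonds come, then? The saddle point holds a bond order of 0.32 for C6-C2 and a bond order of 0.34 for C8-C7. C6-C2 stands at 33% of its change in bond order, and C8-C7 stands at 34% of its change in bond order. On average the two forming bonds stand at 34% of their change in bond order. The blind forecast that the transition state would be central does not hold: this is an early transition state.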